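Look at the drawing with me: `C[S:1][O:6][C@H:3](c1ncco1)[C:5]#[CH:8]>>C[S@:1]([CH:8]=[C:5]=[CH:3]c1ncco1)=[O:6]`. What sits on the reacting atoms? You see S1 carrying a methyl group and bonded to O6. C3 carries O6, a hydrogen and an oxazole ring, and it is joined to C5. C5 is triple-bonded to C8, and C8 is the terminal carbon with its hydrogen.

As drawn, from left to right, this step is a [2,3]-sigmatropic rearrangement of a propargylic sulfenate to an allenyl sulfoxide.

Which bonds change? Compare the two sides and you can read it off: C8-S1 forms and C3-O6 breaks. C5-C3 gains double-bond character, O6-S1 rises to a double bond, and C8-C5 drops to a double bond. The reacting atoms form a ring of five atoms in the transition state.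

How high should the climb be? The forecaster reasoned that the long, weak sulfur-oxygen single bond would let this ring form easily. It expected the lone pairs on sulfur to help as well. The oxazole ring should stabilize the developing double bond at C3 through conjugation. The unhindered terminal carbon C8 should be easy for sulfur to reach. On these points it expected an easy step.

And the end of the path? The forecaster reasoned that the sulfoxide bond should be much stronger than the sulfenate single bond. It expected that gain to be set against the cost of forming the allene, and it judged the step clearly downhill.

Now turn to the calculation. Energies are given in electronic energy at ωB97M-V/def2-TZVP//B3LYP-D3(BJ)/def2-SVP in the gas phase and a barrier is counted from the minimum at the reactant end of the path, unless something else is named. The saddle point stands at a barrier of 20.6 kcal/mol in electronic energy above the minimum at the reactant end of the path at ωB97M-V/def2-TZVP//B3LYP-D3(BJ)/def2-SVP in the gas phase. On the height of the climb, the blind forecast of 22.0 kcal/mol for the barrier in electronic energy above the minimum at the reactant end of the path at ωB97M-V/def2-TZVP//B3LYP-D3(BJ)/def2-SVP in the gas phase proved 1.4 kcal/mol too high, which counts as a hit.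

How much does that number depend on the method? Level after level on the same structures (the saddle point and the minima on both sides, from B3LYP-D3(BJ)/def2-SVP), the barrier in electronic energy above the minimum at the reactant end of the path in the gas phase reads 16.2 kcal/mol at B3LYP-D3(BJ)/def2-SVP, 24.3 kcal/mol at M06-2X/6-311+G(d,p), 13.4 kcal/mol at PBE0-D3(BJ)/def2-TZVP and 20.6 kcal/mol at ωB97M-V/def2-TZVP. Now take the level that made the geometries as your reference. Set against B3LYP-D3(BJ)/def2-SVP, M06-2X/6-311+G(d,p)//B3LYP-D3(BJ)/def2-SVP raises the barrier, counted from the minimum at the reactant end of the path, by 8.1 kcal/mol; both barriers are in electronic energy in the gas phase. Set against B3LYP-D3(BJ)/def2-SVP, PBE0-D3(BJ)/def2-TZVP//B3LYP-D3(BJ)/def2-SVP lowers the barrier, counted from the minimum at the reactant end of the path, by 2.8 kcal/mol; both barriers are in electronic energy in the gas phase.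

Where does the step lead?

The path shows a reaction energy that comes to -1.3 kcal/mol in electronic energy between the minima at the two ends of the path at B3LYP-D3(BJ)/def2-SVP in the gas phase. The path also shows a reaction energy that comes to -8.9 kcal/mol in electronic energy between the minima at the two ends of the path at ωB97M-V/def2-TZVP//B3LYP-D3(BJ)/def2-SVP in the gas phase. The blind forecast of -24.0 kcal/mol for the reaction energy in electronic energy between the minima at the two ends of the path at ωB97M-V/def2-TZVP//B3LYP-D3(BJ)/def2-SVP in the gas phase proved 15.1 kcal/mol too low.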